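How do I read the step `CO[C@@H]1[C@@H](C#N)[C@@H:7]2[N:8]=[N:4][C@H:6]1[CH:5]=[N:2]2>>CO[C@@H]1[C@@H](C#N)[CH:7]=[N:2][CH:5]=[CH:6]1.[N:4]#[N:8]`, and what becomes of its barrier?

Two bonds have to go: C6-N4 breaks and N8-C7 breaks, and no bond forms between atoms that are apart in the reactant.

The step drawn here, read from left to right, is a retro-Diels-Alder loss of dinitrogen from the bicyclic adduct of an azine and an alkene.

Let us take the reactant slowly. It has two bridgehead carbons, C7 and C6, each bearing one hydrogen, and three bridges of two atoms each link them. One bridge is the pair N8 and N4, joined by a double bond, with N8 bonded to C7 and N4 bonded to C6. A second bridge runs from C7 through N2 to C5 and on to C6. It holds a double bond between N2 and C5, and C5 bears one hydrogen. The third bridge is a pair of saturated ring carbons, each with one hydrogen: the one bonded to C7 carries the cyano group, and the one bonded to C6 carries the methoxy group. Any two bridges make up a six-membered ring, which gives three such rings in the drawing. None of the nitrogens bears a hydrogen.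

Now follow the electrons along the bonds that remain. Once the two carbon-nitrogen links to N4 and N8 are cut, that pair departs as a free molecule, and N4-N8 rises to the triple bond of dinitrogen. In the second bridge, N2-C5 drops to a single bond. C7-N2 rises to a double bond, and C6-C5 rises to a double bond. The organic product is one six-membered ring with N2 as its one nitrogen. C7 and C6 each keep their hydrogen and their saturated neighbour, and the cyano and methoxy groups stay where they were.

In this class one molecule passes through the saddle point; level, geometries and harmonic frequencies: B3LYP-D3(BJ)/def2-SVP; an ideal gas, 298.15 K, 1 atm; barriers count from the reactant at its lowest located minimum. Added here are the changes in zero-point energy and thermal enthalpy and the entropy term, which is minus the temperature times the change in entropy. 7.1 kcal/mol in electronic energy, 4.7 kcal/mol in free energy: a correction of -2.4 kcal/mol. The entropy term alone comes to -0.7 kcal/mol: a single molecule keeps its translation and nearly all its rotation on the way to the saddle point. Four in five of 214 counted reactions of the class show a correction from -2.4 kcal/mol to -1.9 kcal/mol, median -2.2 kcal/mol; here it lies at the lower end of that range. What to try on a further reaction of the class: take off 2.2 kcal/mol, allow a margin of 0.3 kcal/mol; at least four cases in five stayed inside that. 7.1 kcal/mol less 2.2 kcal/mol leaves 4.9 kcal/mol; computed: 4.7 kcal/mol; the gap, 0.2 kcal/mol, lies inside the margin.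

How often such an estimate holds was counted on some computed cases of the class; for further cases it may hold less often.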